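`Cl[C:2]([CH:1]=[C:5]=[O:6])=[O:9].CC[CH:7]=[O:10]>>CC[C@H:7]1[O:9][C:2](Cl)=[CH:1][C:5](=[O:6])[O:10]1`

`FC(F)(F)[C:2]([CH:1]=[C:5]=[O:6])=[O:9].CC[CH:7]=[O:10]>>CC[C@H:7]1[O:9][C:2](C(F)(F)F)=[CH:1][C:5](=[O:6])[O:10]1`

The pair shown is made of two reactions of a single class: from left to right as drawn, a [4+2] cycloaddition of an alpha-oxoketene with a carbonyl compound to a 1,3-dioxin-4-one each time.

The chloro member carries a chlorine atom on C2 where the trifluoromethyl member carries a trifluoromethyl group, and that is the single change between the two drawings. On the left-hand side of each reaction stand two molecules: the alpha-oxoketene, with its acyl carbon C2 double-bonded to O9 and joined through C1 to the ketene carbon C5, and propanal, whose aldehyde carbon C7 is double-bonded to O10. On the right-hand side stands one molecule, a six-membered ring running C7, O9, C2, C1, C5, O10. It has two bonds that the left-hand side lacks: O9-C7 forms, and C5-O10 forms. Nothing is cut off from either molecule, and every atom of the left-hand side stands on the right-hand side. O9-C2 drops to a single bond. C7-O10 drops to a single bond. C1-C5 drops to a single bond. C2-C1 rises to a double bond. The changed group sits on C2 on both sides of each reaction. C2 is itself an atom whose bonds change, and it stands next to O9, one end of the new O9-C7 bond.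

Reaction energies are ranked with their signs, the more negative being the lower, and not ranked at 1.0 kcal/mol or less apart; what is compared throughout is the electronic reaction energy at B3LYP-D3(BJ)/def2-SVP; a reaction energy is, for both members, the difference between the separate, relaxed molecules of the two sides, left-hand side subtracted from right-hand side; the structures of reactants and products were optimised once, in the gas phase, and both media use them.

The chloro member has a reaction energy of -22.2 kcal/mol in the gas phase, the trifluoromethyl member one of -32.7 kcal/mol; the two differ by 10.5 kcal/mol, with the trifluoromethyl member the lower.

The chloro member's reaction energy in a conductor-like polarizable continuum model of acetonitrile amounts to -20.3 kcal/mol, the trifluoromethyl member's to -30.4 kcal/mol; the difference comes to 10.1 kcal/mol, and the lower value belongs to the trifluoromethyl member.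

The difference, the trifluoromethyl member's reaction energy less the chloro member's, is what a formal exchange would cost or give: the trifluoromethyl member's reaction forwards together with the chloro member's backwards.

Between the gas phase and the conductor-like model of acetonitrile the shifts in reaction energy are +1.9 kcal/mol for the chloro member, +2.3 kcal/mol for the trifluoromethyl member; with its sign, the difference is -10.5 kcal/mol before and -10.1 kcal/mol after the change, 0.4 kcal/mol apart.

From 468 reactions of this class 824 pairs were formed and counted: 0.5 kcal/mol is the median size of a difference's change, 1.7 kcal/mol that of a reaction energy's shift; in eight pairs out of ten the change is 1.1 kcal/mol or less; a lower member is named in the gas phase in 551 pairs; in the conductor-like model of acetonitrile that member stays lower in 502, gives way in 1, and the call is too close in 48; that count includes this pair.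

If the pair is a new one of this class, take the difference in the conductor-like model of acetonitrile to be its value in the gas phase: within 1.1 kcal/mol of that value eight times out of ten; the ranking is kept in 502 of 551 ranked pairs; one reaction energy alone shifts by 1.7 kcal/mol in the median, at least double the 0.5 kcal/mol of a difference; whether the continuum model is right in itself, these counts do not say.

The rule, applied to this pair, misses by 0.4 kcal/mol, within the 1.1 kcal/mol allowed; the trifluoromethyl member stays the lower member, in the gas phase and in the conductor-like model of acetonitrile.

How often such an estimate holds was counted on some computed cases of the class; for further cases it may hold less often.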